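Which bonds are made and lost in `CO/[CH:8]=[CH:4]/[CH2:5][B:2](OC)OC.[CH2:9]=[O:6]>>CO[C@@H:8]([CH:4]=[CH2:5])[CH2:9][O:6][B:2](OC)OC`, and what sits at the atoms that carry those changes? The left side holds two molecules. One is the boronic ester `CO/[CH:8]=[CH:4]/[CH2:5][B:2](OC)OC`: a methoxy group sits on C8, at one end of the C8-C4 double bond, and the boron atom B2, with its two methoxy groups, sits on the methylene carbon C5, next to C4. The other is formaldehyde, `[CH2:9]=[O:6]`, in which C9 is doubly bonded to O6 and carries hydrogens alone. As drawn, from left to right, this step is an allylboration of an aldehyde. Two bonds are new on the product side: C8-C9 joins the carbon frameworks of the two molecules, and B2-O6 places the boron atom on the oxygen of formaldehyde. C5-B2 breaks. C4-C5 rises to a double bond, C8-C4 drops to a single bond, and O6-C9 drops to a single bond. The right side holds one molecule, the borate ester `CO[C@@H:8]([CH:4]=[CH2:5])[CH2:9][O:6][B:2](OC)OC`. In it C5 is a methylene end of a terminal alkene, and C8, still bearing its methoxy group, is drawn as a stereocentre of one configuration. The geometries, the harmonic frequencies and the energies all come from one level, B3LYP-D3(BJ)/def2-SVP in the gas phase; for both reaction energies the reactant side's energy is taken off the product side's: a difference between the separate, relaxed molecules of the two sides; in this class two molecules become one. The electronic reaction energy of this step, -48.2 kcal/mol, becomes -43.6 kcal/mol with zero-point energy: the correction amounts to +4.6 kcal/mol. The correction is a change in zero-point energy, the energy that every vibration keeps even at absolute zero: where two molecules join, part of their translation and rotation turns into new vibrations, which add to the product side's zero-point energy. For the 22,029 computed steps of whatever class in which two molecules become one, the largest with 28 non-hydrogen atoms, the corrections have their median at +4.5 kcal/mol; +3.4 kcal/mol to +5.6 kcal/mol holds four in five; a step of an unknown class can go by this: add 4.5 kcal/mol to its electronic reaction energy, give or take 1.1 kcal/mol. That count is mostly of cycloadditions, though, and a whole class of any kind can lie outside its margin. For the 98 steps counted in this class alone the correction has a median of +4.0 kcal/mol and spans +3.3 kcal/mol to +4.6 kcal/mol in four cases of five; the step told here stands at the upper end of that range. With the class known, add 4.0 kcal/mol to a further step's electronic reaction energy to get the one with zero-point energy, with a margin of 0.7 kcal/mol, that range's farthest reach from its median; neither margin says how accurate a reaction energy is at this level: each measures the spread of the correction. For this step the coarser estimate is -43.7 kcal/mol, the computed value -43.6 kcal/mol: 0.1 kcal/mol away, inside the coarser rule's margin of 1.1 kcal/mol. With the class known, -48.2 kcal/mol plus 4.0 kcal/mol comes to -44.2 kcal/mol, which leaves 0.6 kcal/mol to the computed -43.6 kcal/mol, inside the class's margin of 0.7 kcal/mol; on this step the rule by the count of molecules is the closer of the two.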